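Which groups sit on the reacting atoms? The left side holds two molecules. Methyl azide, `C[N:3]=[N+:4]=[N-:2]`, has a methyl group on N3, while N2, at the other end of the chain of three nitrogens, carries nothing. The alkyne `Fc1cccc([C:6]#[CH:9])c1` has a phenyl ring on C6, with a fluorine meta to the alkyne, and one hydrogen on C9.

What stands on the right side? One molecule, `C[n:3]1[n:4][n:2][cH:9][c:6]1-c1cccc(F)c1`, a triazole: a ring of five atoms running N3, N4, N2, C9, C6 and back to N3. Its methyl group and its fluorophenyl ring stand on neighbouring ring atoms, N3 and C6.

The step drawn here, read from left to right, is a 1,3-dipolar cycloaddition of an azide to an alkyne.

Which bonds are new? N3-C6 forms and joins the nitrogen with the methyl group to the carbon with the phenyl ring. N2-C9 forms and joins the bare end nitrogen to the carbon with the hydrogen.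

Which bonds are gone? No atom leaves either molecule, and no link between two atoms is lost. With the ring drawn in localised bonds, N3-N4 drops to a single bond, and the triple bond C6-C9 drops to a double bond.

One set of geometries, optimised at B3LYP-D3(BJ)/def2-SVP, serves both levels; all energies are electronic energies in the gas phase; by reaction energy is meant the difference between the separate, relaxed molecules of the two sides.

The reaction energy of this step is -71.4 kcal/mol at M06-2X/def2-TZVP, -74.5 kcal/mol at ωB97M-V/def2-TZVP, a shift of -3.1 kcal/mol.

In this class, with 427 steps counted, the same change of level shifts the reaction energy by -3.5 kcal/mol in the median, by -4.5 kcal/mol to -3.1 kcal/mol in eight of ten; this step is among those counted and lies at the upper end of that span.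

For a further step of this class, take 3.5 kcal/mol off the value at M06-2X/def2-TZVP, and the result estimates that step's reaction energy at ωB97M-V/def2-TZVP, allowing 1.0 kcal/mol, that span's farthest reach from its median; it is the shift's spread that the margin measures: how near either level comes to the true value is another matter.

For this step the rule yields -71.4 kcal/mol less 3.5 kcal/mol, that is -74.9 kcal/mol; at ωB97M-V/def2-TZVP the calculation gives -74.5 kcal/mol; the two values lie 0.4 kcal/mol apart, inside the margin.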